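Faced with `Br/[CH:5]=[CH:6]/[CH:4]=[CH2:9].COc1ccccc1[CH:1]=[O:8]>>COc1ccccc1[C@@H:1]1[C@@H:5](Br)[CH:6]=[CH:4][CH2:9][O:8]1`, the forecaster reasoned that the carbonyl group of the aldehyde would serve as the two-atom partner of the four-carbon chain. The step drawn here, read from left to right, is a hetero-Diels-Alder reaction of a diene with a heterodienophile. Partner A is `[CH2:9]=[CH:4]/[CH:6]=[CH:5]/Br`, which bears C4, C5, C6 and C9, and partner B is `COc1ccccc1[CH:1]=[O:8]`, which bears C1 and O8.

What can be read from the drawing alone? Bromine stands on C5, at one end of the four-carbon chain, and C9 is the bare methylene end. C1 is the carbonyl carbon, and it carries a benzene ring with a methoxy group on the neighbouring ring position. Two bonds form, C5-C1 and C9-O8, and a six-membered ring closes with one oxygen in it. C6-C4 rises to a double bond, while C5-C6 and C4-C9 each drop to a single bond, and C1-O8 drops to a single bond too.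

What does a reader of these structures have to decide? There are three matters: the height of the barrier, the two new distances, and the place of the transition state on the path.

On the barrier, the forecaster judged the aldehyde a poor partner. The forecaster reasoned that the methoxy group would feed electron density through the ring to C1 and weaken that carbon as an electrophile. The forecaster thought the bromine on C5 would neither strongly raise nor strongly lower the reactivity of the chain. It expected a barrier above that of an activated carbonyl partner. The forecaster judged C1 the more electrophilic site and C5 the more nucleophilic end, a reading that is probably mistaken for the diene, whose more nucleophilic end is likely the bare methylene C9. On that reading C5-C1 should be the shorter of the two partial bonds at the transition state, and C9-O8 should be the longer. The forecaster reasoned that a poor partner and a modest release of energy would place the transition state near the middle of the path.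

Each of these claims now needs its number. A drawing gives no energy, so the next thing needed is a setting for the energies. The setting, unless another is named: electronic energy with zero-point energy, ωB97X-D/def2-SVP//B3LYP-D3(BJ)/def2-SVP, the gas phase, with a barrier measured from the separated molecules.

Is there a real saddle point between the two sides? The structure that joins them has a single imaginary frequency of 571i cm-1, and along the path the bonds change in one stage. How high does it stand? Keeping the structures of the saddle point and of the minima on both sides as B3LYP-D3(BJ)/def2-SVP gave them, the barrier in electronic energy with zero-point energy above the separated molecules in the gas phase is 23.1 kcal/mol at B3LYP-D3(BJ)/def2-SVP, 23.2 kcal/mol at B3LYP-D3(BJ)/6-31G(d), 27.1 kcal/mol at B3LYP-D3(BJ)/def2-TZVP, 31.7 kcal/mol at ωB97X-D/def2-TZVP and 28.0 kcal/mol at ωB97X-D/def2-SVP. The blind forecast of 28.0 kcal/mol for the barrier in electronic energy with zero-point energy above the separated molecules at ωB97X-D/def2-SVP//B3LYP-D3(BJ)/def2-SVP in the gas phase was exactly right, which counts as a hit.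

What lies on the far side of that summit? The step comes with a reaction energy that comes to -23.0 kcal/mol in electronic energy with zero-point energy between the separate, relaxed molecules of the two sides at ωB97X-D/def2-SVP//B3LYP-D3(BJ)/def2-SVP in the gas phase. And what does reaching the summit cost each molecule? The electronic distortion energy of partner B at B3LYP-D3(BJ)/def2-SVP in the gas phase, 9.0 kcal/mol, is smaller than that of partner A, 28.5 kcal/mol. Against those costs stands an electronic interaction energy of -16.1 kcal/mol between the two distorted partners at the transition state at B3LYP-D3(BJ)/def2-SVP in the gas phase. Which orbital pairing lies closer? The gap from the HOMO of partner B to the LUMO of partner A at B3LYP-D3(BJ)/def2-SVP, 5.2 eV, is larger than the gap from the HOMO of partner A to the LUMO of partner B at B3LYP-D3(BJ)/def2-SVP, 4.7 eV.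

Now the geometry, one forming bond at a time. The optimised structure has C5-C1 at 2.22 Å at the transition state. The forecast of 2.12 Å for C5-C1 was 0.10 Å too short, which counts as a hit. What of the oxygen end? There the same structure has C9-O8 at 1.84 Å. The forecast of 2.30 Å for C9-O8 was 0.46 Å too long. Where do these distances end up? The path closes with C5-C1 at 1.54 Å at the product end of the path and C9-O8 at 1.41 Å.

How far have the bonds come? Bond orders are Wiberg bond orders in the IAO basis and charges are IAO charges, at B3LYP-D3(BJ)/def2-SVP. Read in those terms, the saddle point carries a bond order of 0.35 for C5-C1 at the transition state and a bond order of 0.50 for C9-O8. The chain shows a bond order of 1.45 for C6-C4 and a bond order of 1.41 for C5-C6. The chain also shows a bond order of 1.35 for C4-C9, and the carbonyl group shows a bond order of 1.39 for C1-O8. As for progress, C5-C1 stands at 36% of its change in bond order, and C9-O8 stands at 51% of its change in bond order. On average the two forming bonds stand at 43% of their change in bond order, and the structure has a synchronicity of 0.83 at the transition state. The blind forecast that the transition state would be central holds: the transition state is central. The transition state computed for this step is the exo one; the endo one lies lower in energy.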